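Notes to self, for later. Start at the reactant end of the path, before any bond has started to change. There is one neutral molecule here, `F[C:1]1=[CH:8][CH2:4][N:2]=[N:3][CH2:7]1`. The whole step as drawn is `F[C:1]1=[CH:8][CH2:4][N:2]=[N:3][CH2:7]1>>F[C:1]([CH:8]=[CH2:4])=[CH2:7].[N:2]#[N:3]`. The step drawn here, read from left to right, is a retro-Diels-Alder loss of dinitrogen from a 3,6-dihydropyridazine to a diene.

Walk round the ring atom by atom. It has six members, four carbons and two nitrogens, in the order C1, C8, C4, N2, N3, C7, and C7 is joined back to C1. The ring holds two double bonds, one between C1 and C8 and one between N2 and N3. They stand opposite each other, with C4 linking C8 to N2 on one side and C7 linking C1 to N3 on the other.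

What do the reacting atoms carry? C1 bears the fluorine and no hydrogen. C8 bears one hydrogen. C4 and C7 are methylene carbons with two hydrogens each. N2 and N3 bear nothing beyond their ring neighbours. Fluorine is the one substituent in the molecule. C7 is attached to the carbon with the fluorine and C4 to the carbon with the hydrogen, so the two methylene carbons differ as drawn.

Now the bonds. Two bonds break, C4-N2 and C7-N3, and these are the two carbon-nitrogen single bonds of the ring. Nothing joins two atoms that were unbonded in the reactant. The other four changes are changes of order. C4-C8 rises to a double bond. C1-C7 rises to a double bond. C8-C1 drops to a single bond. N3-N2 rises to a triple bond.

That leaves two molecules from one. N2 and N3 leave as dinitrogen, `N#N`, bonded only to each other. The four carbons stay in one chain, C4, C8, C1, C7. The same chain runs through the ring of the reactant. This chain is the diene `[CH2:4]=[CH:8][C:1](=[CH2:7])F`, with the methylene carbons C4 and C7 at its two ends and a single bond between C8 and C1 at its centre. The fluorine stays on C1 and the hydrogen stays on C8, so in the diene the fluorine sits on an inner carbon of the chain.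

How far a bond has come means the share that it has made of its change in Wiberg bond order between the path's two ends; energies are electronic, at B3LYP-D3(BJ)/def2-SVP, in the gas phase, counted from the minimum at the reactant end of the path. 9.4 kcal/mol up to the saddle point, -33.2 kcal/mol from end to end of the path. The saddle point has C4-N2 at 1.78 Å (bond order 0.63) and C7-N3 at 1.87 Å (bond order 0.57). The 274 steps of its class, computed alike, have a median of 38% for how far the two breaking bonds have come at the saddle point, and eight of ten lie between 35% and 41%; here it is 38% on the mean: this step lies inside that span. Up to a reaction energy of -31.5 kcal/mol, their median, these steps make up the more downhill half, with saddle points at a median of 38%; the other half at 39%: within a point of each other: in this class the two halves do not part; this step is of the more downhill half. Taken class by class, 87 classes computed alike: the classes' saddle points lie at a median of 27% in the third with the most downhill median reaction energies (-107.9 kcal/mol to -31.5 kcal/mol), 39% in the middle third, 51% in the third at the uphill end (-9.5 kcal/mol to +39.7 kcal/mol); this step's class, at -31.5 kcal/mol, belongs to the first third; for related steps textbooks know this direction, the more downhill the earlier the saddle point, as the Hammond postulate. Eight of ten or more of the steps of this step's class keep within 3 points of its median; allow for as much on a next step of the class.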